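`COC(=O)[C:7]1=[CH:3][C@H:6]2C[C@@](C)(SC)[C@@H:2]1[O:1][C:8]2=O`

The bonds at issue, C6-C8 and C2-O1, stand in the reaction as drawn: `COC(=O)[C:7]1=[CH:3][C@H:6]2C[C@@](C)(SC)[C@@H:2]1[O:1][C:8]2=O>>COC(=O)[C:7]1=[CH:2][C@](C)(SC)C[CH:6]=[CH:3]1.O=[C:8]=[O:1]`. As drawn, from left to right, this step is a retro-Diels-Alder loss of carbon dioxide from the bicyclic adduct of a 2-pyrone and an alkene.

The reactant is a bicyclic lactone: a six-membered carbocycle with one double bond, spanned by a two-atom bridge of a ring oxygen and a carbonyl carbon. The bridge runs from C2 through O1 and C8 to C6; O1 is the ring oxygen, and C8 carries the carbonyl oxygen. C2 and C6 are the bridgehead carbons, each bearing one hydrogen. On one side between them stand C7 and C3, joined by the double bond; C7 carries the methyl ester group and C3 one hydrogen. On the other side, a methylene carbon is bonded to C6, and a carbon bearing a methyl and a methylthio group is bonded to C2.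

The product side holds two molecules. One is carbon dioxide, made up of C8, O1 and the carbonyl oxygen. The other is a six-membered carbocycle with two double bonds linked through one single bond. C6-C8 breaks, and C2-O1 breaks. No new bond joins two atoms that stand apart in the reactant. C6-C3 rises to a double bond. C7-C2 rises to a double bond. O1-C8 rises to a double bond. C3-C7 drops to a single bond. In the product ring, C2 and C6 are the ends of the diene, and C7 and C3 its inner carbons; the methyl ester group stands on C7.

The comparison is of electronic energies in the gas phase; both levels are run on one set of geometries, from B3LYP-D3(BJ)/def2-SVP; reaction energies are differences between the separate, relaxed molecules of the two sides. This step's reaction energy is -9.9 kcal/mol at B3LYP/def2-SVP and -3.3 kcal/mol at B3LYP-D3(BJ)/def2-SVP: a shift of +6.6 kcal/mol. Over 384 counted steps of this class, the same change of level shifts the reaction energy by +6.2 kcal/mol in the median, by +5.5 kcal/mol to +7.2 kcal/mol in eight of ten; this step is among those counted and lies inside that span. As to a further step of the class, add 6.2 kcal/mol to its reaction energy at B3LYP/def2-SVP to estimate the one at B3LYP-D3(BJ)/def2-SVP; 1.0 kcal/mol is the margin, as far as that span reaches from the median; such a margin covers the move from one level to the other and says nothing of the error left at the second. Applied to this step, the rule turns -9.9 kcal/mol into -3.7 kcal/mol (plus 6.2 kcal/mol); the value computed at B3LYP-D3(BJ)/def2-SVP is -3.3 kcal/mol, a gap of 0.4 kcal/mol, inside the margin.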